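Which bonds have to be made in `CC[N+:7](=[CH2:3])[O-:4].c1coc(C[C:8]#[CH:1])n1>>CC[N:7]1[CH2:3][C:8](Cc2ncco2)=[CH:1][O:4]1`, and which have to give way? C3-C8 forms between the methylene end of one reactant and the inner alkyne carbon of the other, and O4-C1 forms between the oxygen of the first reactant and the terminal alkyne carbon. C3-N7 drops to a single bond, and C8-C1 drops to a double bond. The drawing shows no bond that breaks outright. In `CC[N+:7](=[CH2:3])[O-:4]` N7 carries a formal positive charge and O4 a formal negative one, and in the product `CC[N:7]1[CH2:3][C:8](Cc2ncco2)=[CH:1][O:4]1` both atoms are neutral. The new ring in that product holds five atoms: N7, C3, C8, C1 and O4. At the transition state the reacting atoms form a ring of five atoms in all five members.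

Before comparing anything, a sceptic wants to know what is being compared. Every member starts from the same reactant, `C=[N+]([O-])CC`, and every alkyne partner has a methylene on C8. The group that varies stands on that methylene, one atom away from C8 and outside the new ring. Two members put a five-membered ring there through a ring carbon: the oxazol-2-yl member, `C#CCc1ncco1`, and the 3-furyl member, `C#CCc1ccoc1`. Two put an oxygen directly on the methylene: the methoxycarbonyloxy member, `C#CCOC(=O)OC`, and the ethoxy member, `C#CCOCC`. The methoxymethyl member, `C#CCCOC`, puts a second methylene there, and its oxygen stands on that one.

Does a group placed outside the ring change the barrier at all, and how much? A convention comes before any figure: the level is ωB97M-V/def2-TZVP//B3LYP-D3(BJ)/def2-SVP in the gas phase, the energies are given in electronic energy and a barrier is counted from the complex of the two partners, unless something else is named. The two members with a ring on the methylene make a natural pair, and a pair drawn alike is the place to start: the barrier in electronic energy above the complex of the two partners at ωB97M-V/def2-TZVP//B3LYP-D3(BJ)/def2-SVP in the gas phase for the oxazol-2-yl member, 19.4 kcal/mol, and that for the 3-furyl member, 20.3 kcal/mol, are about the same. Then one member with oxygen on the methylene stands beside the member with the second methylene: the barrier in electronic energy above the complex of the two partners at ωB97M-V/def2-TZVP//B3LYP-D3(BJ)/def2-SVP in the gas phase for the methoxymethyl member, 20.9 kcal/mol, is higher than that for the methoxycarbonyloxy member, 18.5 kcal/mol. That leaves the ethoxy member, and the lowest barrier in electronic energy above the complex of the two partners at ωB97M-V/def2-TZVP//B3LYP-D3(BJ)/def2-SVP in the gas phase in the series is 17.2 kcal/mol, for the ethoxy member. Over all five members the calculation has a range of 3.7 kcal/mol between the lowest and the highest value of the barrier in electronic energy above the complex of the two partners at ωB97M-V/def2-TZVP//B3LYP-D3(BJ)/def2-SVP in the gas phase in the series. Beside it stands a range of 3.5 kcal/mol between the lowest and the highest value of the barrier in electronic energy above the complex of the two partners at B3LYP-D3(BJ)/def2-SVP in the gas phase in the series.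

Next comes the transition state, and with it a measure. By bond order is meant the Wiberg bond order in the IAO basis, at B3LYP-D3(BJ)/def2-SVP. Where on the path does the saddle point stand? The transition state is early in all five members. How far have the new bonds come, in figures? The two forming bonds have made 33% of their change in bond order on average at the transition state of the oxazol-2-yl member, and the two forming bonds have made 31% of their change in bond order on average at the transition state of the ethoxy member.

Do the two new bonds keep pace with each other? The distances are one witness, and a doubtful one on their own. C3-C8 joins two carbon atoms, and O4-C1 joins oxygen to carbon. The methoxycarbonyloxy member has 2.21 Å for C3-C8 and 2.07 Å for O4-C1 at the transition state of the methoxycarbonyloxy member, and at the transition state of the methoxycarbonyloxy member, C3-C8 and O4-C1 are about equally far along. The ethoxy member has 2.19 Å for C3-C8 and 2.12 Å for O4-C1 at the transition state of the ethoxy member, and C3-C8 and O4-C1 are about equally far along at the transition state of the ethoxy member. What of the remaining three? Their saddle points show 2.15 Å for C3-C8 and 2.10 Å for O4-C1 at the transition state of the oxazol-2-yl member, 2.15 Å for C3-C8 and 2.11 Å for O4-C1 at the transition state of the 3-furyl member and 2.18 Å for C3-C8 and 2.10 Å for O4-C1 at the transition state of the methoxymethyl member. Another measure of how evenly the bonds change is the synchronicity, and for the two members with oxygen on the methylene the calculation has a synchronicity of 0.95 at the transition state of the methoxycarbonyloxy member, beside a synchronicity of 0.93 at the transition state of the ethoxy member. The remaining three come with a synchronicity of 0.92 at the transition state of the oxazol-2-yl member, a synchronicity of 0.92 at the transition state of the 3-furyl member and a synchronicity of 0.92 at the transition state of the methoxymethyl member.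

One quantity is still open, and it belongs to the two ends of the path. Now the reaction energies. In rising order of the reaction energy in electronic energy between the minima at the two ends of the path at ωB97M-V/def2-TZVP//B3LYP-D3(BJ)/def2-SVP in the gas phase: the ethoxy member, -45.8 kcal/mol, and the methoxycarbonyloxy member, -45.1 kcal/mol, about the same; the oxazol-2-yl member, -43.6 kcal/mol, and the 3-furyl member, -43.5 kcal/mol, and the methoxymethyl member, -42.7 kcal/mol, about the same. Does the reaction energy go along with the barrier here? Among the five members, in every pair that differs in both, the lower barrier in electronic energy above the complex of the two partners at ωB97M-V/def2-TZVP//B3LYP-D3(BJ)/def2-SVP in the gas phase goes with the lower reaction energy between the minima at the two ends of the path; in two further pairs the barrier differs though the reaction energy does not.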